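How high is the barrier in each of these molecules? Leave the energies aside for a moment and turn to the drawings. Here is molecule A: `O=C(O)c1ccc(O[CH2:6][c:3]2c(-c3cn[nH]c3)o[n:5][c:4]2-[c:2]2[c:7](C(F)(F)[F:1])ccc[c:8]2Cl)cc1`. And here is molecule B: `COc1ccccc1[CH2:10][c:11]1sc(NCc2ccc3c(c2)CCO3)[n:12][c:16]1-[c:17]1[c:9]([Cl:15])cc(Cl)c[cH:18]1`. Each shows the passage of two linked aromatic rings through one plane. You see the same frame in both: a five-membered aromatic ring holding a nitrogen, joined by a single bond to a benzene ring that carries chlorine. OrbMol v2 (a neural network potential) provided both energies and geometries. The frames part at the other ring heteroatom, with oxygen bonded to the nitrogen in molecule A and sulfur with a carbon between it and the nitrogen in molecule B. They part again on the rim of the benzene ring, where you must read each flanking atom in turn.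

Start with molecule A. Which atoms guard its axis? Of the four atoms beside the axis of molecule A, C3 bears a methylene carbon, N5 is bare, C8 bears a chlorine and C7 bears a trifluoromethyl group. Now push the ring through in your mind. Who meets whom? At the transition state C3 of molecule A faces C7 and N5 faces C8. Inspect the first pairing: each partner carries a carbon group. How far must the ring travel? The twist about C4-C2 of molecule A moves from about 75° through 11° at the transition state to about 75°. On the edge where C3 of molecule A faces C7, the closest contact at the transition state is H6···F1 at 2.02 Å. Now for the energy. Gas-phase electronic energy is meant, counted from the first minimum. The calculation shows a barrier of 28.1 kcal/mol for molecule A. One starting conformer of each molecule was followed. And the far side of the path? End minus start of molecule A comes to 0.5 kcal/mol, and the two count as level.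

Turn to molecule B and read it the same way. Next to the axis of molecule B, C11 bears a methylene carbon, N12 is bare, C9 bears a chlorine and C18 bears a hydrogen. Compare that list with the one for molecule A, atom by atom, and mark the place where the two lists part. Who meets whom this time? Going through the plane brings C11 of molecule B past C18 and N12 past C9. How far does the ring go? The twist of one ring against the other of molecule B goes from about 65° in the first minimum to 0° in the transition structure and to about 65° in the second minimum. The dihedral angle C11-C16-C17-C9 of molecule B measures 180° at the saddle. What touches on each edge? Where C11 of molecule B passes C18, the nearest approach is H10···H18 at 1.99 Å. At the saddle point, where N12 of molecule B meets C9, N12···Cl15 is down to 2.86 Å. Does the frame give way? In the first minimum C16-C17 of molecule B is 1.48 Å, at the saddle point 1.49 Å, in the second minimum 1.48 Å. The angle C11-C16-C17 of molecule B reads 127° at the transition state, against 124° in the first minimum and 125° in the second minimum. Does the side arm stay still? C10-C11 of molecule B turns as well on the way. The calculation now hands you a 10.1 kcal/mol barrier for molecule B. The end of molecule B lies at 0.3 kcal/mol against the start, which counts as level.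

Set the two side by side. The barrier of molecule A is 18.0 kcal/mol higher than that of molecule B. Read that gap against the drawings, starting from the hydrogen at C18 and the group at C7. These are different molecules, so a gap in barrier need not come from the axis alone. The far ends part as well: molecule A ends in a benzene ring with a carboxylic acid, molecule B in a methoxy-bearing benzene ring and a fused oxygen ring system. The potential approximates ωB97M-V/def2-TZVPD. Carry the method to your next drawing: read the flanking atoms, pair them across the plane, then name the energy. A single way over the top was found in each molecule, and more may exist.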